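`c1cc(c(OCCn2nc([N:1]3[CH2:2][CH2:6][NH:3][CH2:8][C@H:4]3[CH:5]=O)ccc2=O)cc1)Cl`

A pyridazinone ring sits in the middle here: one of its carbons bonds to N1 of a piperazine ring, and the ring nitrogen beside its carbonyl carries an ethyl chain that ends, through an ether oxygen, on a chlorophenyl ring. Piperazine carbon C4 holds a formyl group, C5, and N3 holds H3. Here it is: `c1cc(c(OCCn2nc([N:1]3[CH2:2][CH2:6][NH:3][CH2:8][C@H:4]3[CH:5]=O)ccc2=O)cc1)Cl`. The moving part is the piperazine ring, C4-C8-N3-C6-C2-N1, and the chain and the chlorophenyl ring stay out of it. The step is a piperazine ring moving out of its chair. The chair is the one in which C5 on C4 is axial and H3 on N3 is equatorial. Energies and structures were obtained with a neural network potential named OrbMol v2.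

The forecaster started from the ring nitrogens, which carry fewer eclipsing hydrogens than a carbocycle and soften the torsions, and from N1, whose lone pair delocalises into the electron-poor pyridazinone ring; that already flattened the chair near N1 and looked likely to trim the barrier a little against plain piperazine. The formyl group C5 was taken to sit axial on C4 to escape a clash with the heteroaryl plane on N1, a real stabilisation of the start, and the twist-boat was pictured keeping most of that relief with a pseudo-axial arrangement at C4. With H3 equatorial, the N3 lone pair pointed axially on the same face as C5, and the forecaster allowed it a weak donation into the carbonyl carbon, partly lost on twisting. In the twist-boat, N3 and its hydrogen seemed able to approach the carbonyl oxygen, a weak contact that paid some of this back. These effects were judged to roughly cancel, which put the end near the usual gap between chair and twist-boat and the eclipsed passage a little under the ordinary barrier for such a ring. The phenoxyethyl tail was dismissed as remote.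

Now the calculation. From the chair the ring moves to a twist-boat. The ring's puckering amplitude goes from 0.58 Å in the chair to 0.61 Å at the top and to 0.71 Å in the twist-boat. The total of the bond angles around N1 is about 350° in the chair, 359° at the top and about 360° in the twist-boat. The zero is the starting form, with gas-phase electronic energy. The profile has a 9.5 kcal/mol barrier. One initial conformer underlies the barrier. The step ends 5.2 kcal/mol above its start. It also holds a return barrier of 4.3 kcal/mol. The forecast of 9.5 kcal/mol for the barrier met the computed value. For end minus start the forecast came to 5.0 kcal/mol, 0.2 kcal/mol too low. The potential aims to copy ωB97M-V in def2-TZVPD. Whether this chair is the lower of the two was not computed. The other chair lies beyond this step and was not calculated.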